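Draw the two partners and look at what sits on the atoms that have to react. The azide `COc1ccc([N:5]=[N+:7]=[N-:6])cc1` carries a methoxyphenyl ring on N5, with the methoxy group opposite the nitrogen on that ring. The nitrogen chain runs from N5 through N7 to N6, and N6 at the open end carries no group at all. The alkyne `OC[C:2]#[CH:4]` has two different ends: C2 carries the hydroxymethyl group and C4 carries a hydrogen.

Two new bonds have to form to close a ring of three nitrogens and two carbons, and every atom of both molecules stays in the product. For anyone making this compound, the practical question is where the hydroxymethyl group ends up, and the alkyne can meet the azide in two ways. The substituted carbon at terminal nitrogen path runs `COc1ccc([N:5]=[N+:7]=[N-:6])cc1.OC[C:2]#[CH:4]>>COc1ccc(-[n:5]2[n:7][n:6][c:2](CO)[cH:4]2)cc1`. Here N5-C4 and N6-C2 form, giving `COc1ccc(-[n:5]2[cH:4][c:2](CO)[n:6][n:7]2)cc1`, in which the hydroxymethyl group on C2 stands next to N6 and the ring-bearing N5 has C4 with its hydrogen as a neighbour. The substituted carbon at substituted nitrogen path runs `COc1ccc([N:5]=[N+:7]=[N-:6])cc1.OC[C:2]#[CH:4]>>COc1ccc(-[n:5]2[n:7][n:6][cH:4][c:2]2CO)cc1`. Here N5-C2 and N6-C4 form, giving `COc1ccc(-[n:5]2[n:7][n:6][cH:4][c:2]2CO)cc1`, in which the hydroxymethyl group on C2 stands right beside N5 and its methoxyphenyl ring.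

The forecaster reasoned that the methoxy group would push electron density through N5, and so mistook N6 for the nucleophilic end of the azide and N5 for the electrophilic end, when in an azide the substituted nitrogen is the nucleophilic end and the terminal nitrogen the electrophilic one. It reasoned that the hydroxymethyl group would leave C4 as the nucleophilic end of the alkyne and C2 as the electrophilic end. From that mistaken view of the azide, the forecaster argued that matching these ends would pair C4 with N5 and N6 with C2. The forecaster expected that the hydroxymethyl group on the rival path would sit beside the methoxyphenyl ring and would force that ring to twist at some cost in repulsion. The forecaster judged that the substituted carbon at terminal nitrogen path would have the lower barrier.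

Unless the sentence names something else, read every energy as electronic energy at ωB97M-V/def2-TZVP on geometries from B3LYP-D3(BJ)/def2-SVP in the gas phase and every barrier as measured from the separated molecules. The blind forecast that the substituted carbon at terminal nitrogen path would have the lower barrier does not hold: the barrier in electronic energy above the separated molecules at ωB97M-V/def2-TZVP//B3LYP-D3(BJ)/def2-SVP in the gas phase on the substituted carbon at terminal nitrogen path, 18.3 kcal/mol, and that on the substituted carbon at substituted nitrogen path, 18.3 kcal/mol, are about the same.

Now for the saddle points themselves, where the reacting atoms form a ring of five atoms on either path. Take a ruler to each one, starting with the path that puts the hydroxymethyl carbon on N6. The optimised structure has lengths of 2.19 Å for N5-C4 and 2.19 Å for N6-C2 at the transition state of the substituted carbon at terminal nitrogen path. At the transition state of the substituted carbon at terminal nitrogen path, N6-C2 and N5-C4 are about equally far along. Bond orders are Wiberg bond orders in the IAO basis, at B3LYP-D3(BJ)/def2-SVP. In those terms, N5-C4 has covered 22% of the way to its product bond order at the transition state of the substituted carbon at terminal nitrogen path, and N6-C2 has covered 22% of the way to its product bond order.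

The rival path puts the hydroxymethyl carbon on N5, and its saddle point has lengths of 2.25 Å for N5-C2 and 2.09 Å for N6-C4 at the transition state of the substituted carbon at substituted nitrogen path. Set against each other, N5-C2 at the transition state of the substituted carbon at substituted nitrogen path, 2.25 Å, is longer than N6-C4, 2.09 Å. In bond order, N5-C2 has covered 20% of the way to its product bond order at the transition state of the substituted carbon at substituted nitrogen path, and N6-C4 has covered 25% of the way to its product bond order.

Both sets of figures describe the same stretch of the reaction coordinate, and the transition state is early in both paths.

Back now to the energy of the two saddle points. Put side by side, the barrier in electronic energy above the separated molecules at ωB97M-V/def2-TZVP//B3LYP-D3(BJ)/def2-SVP in the gas phase of the substituted carbon at substituted nitrogen path and that of the substituted carbon at terminal nitrogen path lie 0.0 kcal/mol apart, which counts as about the same. The substituted carbon at substituted nitrogen path and the substituted carbon at terminal nitrogen path lie too close to name a winner.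

The two products are isomers with the same ring atoms, differing in where the hydroxymethyl group stands. For these two products, the reaction energy in electronic energy between the separate, relaxed molecules of the two sides at ωB97M-V/def2-TZVP//B3LYP-D3(BJ)/def2-SVP in the gas phase on the substituted carbon at terminal nitrogen path, -74.4 kcal/mol, and that on the substituted carbon at substituted nitrogen path, -74.6 kcal/mol, are about the same. In the geometry calculations themselves, the barrier in electronic energy above the separated molecules at B3LYP-D3(BJ)/def2-SVP in the gas phase on the substituted carbon at terminal nitrogen path, 11.8 kcal/mol, and that on the substituted carbon at substituted nitrogen path, 12.5 kcal/mol, are about the same.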